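`CN(C)C(=O)[C:10]1=[CH:3][C@@H:8]2[C:2](C(F)(F)F)=[CH:11][C@H:6]1[C:7](=O)[O:4]2`

Start with C6-C7 and C8-O4, the two bonds that have to break in `CN(C)C(=O)[C:10]1=[CH:3][C@@H:8]2[C:2](C(F)(F)F)=[CH:11][C@H:6]1[C:7](=O)[O:4]2>>O=[C:7]=[O:4].CN(C)C(=O)[c:10]1[cH:6][cH:11][c:2](C(F)(F)F)[cH:8][cH:3]1`. As drawn, from left to right, this step is a retro-Diels-Alder loss of carbon dioxide from the bicyclic adduct of a 2-pyrone and an alkyne. And what has to be made? No pair of atoms that stands apart in the reactant ends up with a new bond between them.

Now read the reactant with me. Six carbons, C6, C10, C3, C8, C2 and C11, make up a six-membered ring, and C6 and C8 are its bridgeheads, each with one hydrogen. Between them runs a bridge of two atoms: C7, a carbonyl carbon bonded to C6, and O4, the oxygen bonded to C8. Where do the substituents stand? C10 carries the dimethylamide group and C2 the trifluoromethyl group, while C3 and C11 each carry one hydrogen. C10-C3 and C11-C2 are the double bonds of the ring.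

What becomes of the bridge? C7 and O4 leave as carbon dioxide, and O4-C7 rises to a double bond. And the six-membered ring? You find it in the other product as a benzene ring, with C10 and C2 opposite each other. Go through it bond by bond: C6-C11, C6-C10, C2-C8 and C8-C3, single in the reactant, gain double-bond character, and C10-C3 and C11-C2 become bonds of that benzene ring. Are C6 and C8 still stereocentres? No, you now have two ring carbons of the benzene ring, each with its hydrogen.

Every barrier is taken from the reactant at its lowest located minimum; all barriers rest on electronic energies from B3LYP-D3(BJ)/def2-SVP; the geometries are those optimised in the gas phase, and a solvent model enters by single-point energies on them. For this step a barrier of 16.5 kcal/mol in the gas phase stands beside one of 14.8 kcal/mol in a conductor-like polarizable continuum model of acetonitrile, a shift of -1.7 kcal/mol with the change of medium. In the class as counted, 367 steps, the shifts centre on a median of -1.0 kcal/mol, with eight of ten inside -1.8 kcal/mol to -0.2 kcal/mol; this step belongs to those counted and lies within that span. Where a further step of this class comes in, take 1.0 kcal/mol off the value in the gas phase, and the result estimates that step's barrier in the conductor-like model of acetonitrile; the margin that goes with the estimate is 0.8 kcal/mol, the farthest that the span runs from its median; the margin is on the shift alone, not on how true the continuum model is; with 0.8 kcal/mol of margin on 1.0 kcal/mol, eight cases of ten share the sign of the shift, while its size runs from -1.8 kcal/mol to -0.2 kcal/mol. For the step at hand, 16.5 kcal/mol less 1.0 kcal/mol gives 15.5 kcal/mol, while the conductor-like model of acetonitrile gives 14.8 kcal/mol; the gap, 0.7 kcal/mol, lies inside the margin; had nothing been taken off, 1.7 kcal/mol would lie between the two.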